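The bonds to be made and broken are read from the labels of `O=[C:2]=[C:3](Br)Br.[CH:4]#[CH:8]>>O=[C:2]1[C:3](Br)(Br)[CH:8]=[CH:4]1`. As drawn, from left to right, this step is a [2+2] cycloaddition of a ketene with an alkyne to a cyclobutenone. On the left stand two molecules. Dibromoketene, `O=[C:2]=[C:3](Br)Br`, is a chain of oxygen, C2 and C3, with C2 doubly bonded to both neighbours and two bromine atoms on C3. Ethyne, `[CH:4]#[CH:8]`, is C4 and C8 joined by a triple bond, each carbon carrying one hydrogen. On the right stands one molecule, the cyclobutenone `O=[C:2]1[C:3](Br)(Br)[CH:8]=[CH:4]1`, whose ring has four carbon atoms. New on the product side are C3-C8, between the carbon bearing the bromine atoms and one alkyne carbon, and C2-C4, between the central ketene carbon and the other alkyne carbon. The drawing shows no bond gone outright. C3-C2 drops to a single bond, and the triple bond C4-C8 is a double bond in the product. Both levels are run on one set of geometries, from B3LYP-D3(BJ)/def2-SVP; a reaction energy is the difference between the separate, relaxed molecules of the two sides; all energies are electronic energies in the gas phase. This step's reaction energy reads -54.2 kcal/mol at B3LYP-D3(BJ)/def2-SVP and -48.3 kcal/mol at B3LYP-D3(BJ)/def2-TZVP; the shift is +5.9 kcal/mol. In this class, with 76 steps counted, the median shift is +7.1 kcal/mol and eight of ten fall between +5.9 kcal/mol and +8.0 kcal/mol; this step, one of those counted, lies at the lower end of that span. For a further step of this class, add 7.1 kcal/mol to its reaction energy at B3LYP-D3(BJ)/def2-SVP to estimate the one at B3LYP-D3(BJ)/def2-TZVP; the margin is 1.2 kcal/mol, that span's farthest reach from its median; it is the shift's spread that the margin measures: how near either level comes to the true value is another matter. On this step: -54.2 kcal/mol plus 7.1 kcal/mol gives -47.1 kcal/mol; the calculation at B3LYP-D3(BJ)/def2-TZVP has -48.3 kcal/mol, 1.2 kcal/mol away, inside the margin.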